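`Cl[C:7]#[N+:6][O-:1].COC[C:3](C(F)F)=[O:2]`

Five atoms make up the ring in which the bonds change: O1, N6, C7, O2 and C3. The step as drawn is `Cl[C:7]#[N+:6][O-:1].COC[C:3](C(F)F)=[O:2]>>COC[C@@:3]1(C(F)F)[O:1][N:6]=[C:7](Cl)[O:2]1`. As drawn, from left to right, this step is a 1,3-dipolar cycloaddition of a nitrile oxide to a carbonyl group.

On the left stand two separate molecules. In `Cl[C:7]#[N+:6][O-:1]`, C7 carries the chlorine and is triply bonded to N6; N6 bears the positive formal charge and is joined to O1, which bears the negative one. In `COC[C:3](C(F)F)=[O:2]`, C3 carries a methoxymethyl group and a difluoromethyl group and is doubly bonded to O2. On the right, `COC[C@@:3]1(C(F)F)[O:1][N:6]=[C:7](Cl)[O:2]1` has the ring closed, in the sequence C3, O1, N6, C7, O2 and back to C3. C7 still carries the chlorine there, and C3 carries the same two groups as on the left. N6 now bears no formal charge, and neither does O1.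

Two bonds form, C7-O2 and O1-C3. Each new bond joins an atom of the chlorine-bearing molecule to an atom of the carbonyl group: C7 to O2, O1 to C3. O2-C3 drops to a single bond. C7-N6 is drawn triple on the left and double on the right. O1-N6 is drawn single on both sides.

What the structures leave open is how high the path climbs, where along it the transition state stands and how far the forming bonds have come there. The charges are IAO charges and the bond orders are of Wiberg's kind, in the IAO basis. Unless something else is named, an energy here is an electronic energy at B3LYP-D3(BJ)/def2-SVP in the gas phase, and a barrier is counted from the complex of the two partners. Along the path the bonds change in one stage.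

Take C7-O2 and O1-C3 on the path. In the calculation, at 26% of the stretch of the path in which the bonds change the electronic energy at B3LYP-D3(BJ)/def2-SVP in the gas phase is 11.7 kcal/mol above the complex of the two partners, with C7-O2 at 2.15 Å (bond order 0.15), O1-C3 at 2.26 Å (0.17).

Where does the transition state lie? The transition state comes at 37% of the stretch of the path in which the bonds change. And how high does it stand? The calculation finds a 12.7 kcal/mol barrier in electronic energy above the complex of the two partners at B3LYP-D3(BJ)/def2-SVP in the gas phase. Beside it stands a 13.3 kcal/mol barrier in electronic energy above the complex of the two partners at ωB97M-V/def2-TZVP//B3LYP-D3(BJ)/def2-SVP in the gas phase.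

How far have the two forming bonds come there? The two forming bonds have made 26% of their change in bond order at the transition state, on average: by that measure (under 40% early, over 60% late) it is early; where it lies on the way, in per cent of the stretch, is another measure.

The bonds to look at again are C7-O2 and O1-C3. Next, at 75% of the stretch of the path in which the bonds change the electronic energy at B3LYP-D3(BJ)/def2-SVP in the gas phase is 7.1 kcal/mol below the complex of the two partners, with C7-O2 at 1.57 Å (bond order 0.81), O1-C3 at 1.81 Å (0.65). The point at 75% of that stretch is not the path's end: its energy stands 27.3 kcal/mol above the minimum at the product end of the path. For the step as a whole, the calculation gives a reaction energy in electronic energy between the minima at the two ends of the path at B3LYP-D3(BJ)/def2-SVP in the gas phase that comes to -34.4 kcal/mol. This step's reaction energy is better taken from ωB97M-V/def2-TZVP, which on the same geometries gives -43.8 kcal/mol.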